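Imagine you are handed this case cold. Our forecaster had the structures, the bonds that change, the level, the medium and the question. It had no number from the calculation: no energy, no distance, no bond order. Take the same seat and look at what it looked at.

Begin with the step as drawn: `O=C[C:6](/[CH:1]=[CH:8]/CCCC[CH:5]=[CH2:3])=[CH2:4]>>O=C[C:6]1=[CH:1][C@@H:8]2CCCC[C@@H:5]2[CH2:3][CH2:4]1`. The step drawn here, read from left to right, is an intramolecular Diels-Alder reaction.

What can you read off? In the open chain, the methylene end C4 is doubly bonded to C6. C6 carries the aldehyde group and is joined to C1, and C1 is doubly bonded to C8. From C8 a chain of four methylene groups runs to C5, and C5 is doubly bonded to the methylene end C3. Two bonds form, C8-C5 and C4-C3. C1-C6 rises to a double bond, while C8-C1, C6-C4 and C5-C3 each drop to a single bond. The product has two six-membered rings sharing a bond, and the aldehyde group sits on the double bond of one of them. The path we follow is the cis one.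

What about the barrier? The forecaster reasoned that the aldehyde on C6 would withdraw electron density from the diene, and it judged the alkene unactivated. The forecaster argued that this mild mismatch would leave the step without strong polarization. The forecaster thought the tether would ease the cost of the encounter, but the extended chain would have to coil first.

And the two new bonds? The forecaster reasoned that C8-C5 joins two internal carbons held close by the short chain, and it expected that bond to be the shorter of the pair. The forecaster expected the terminal bond C4-C3 to be the longer one. The forecaster concluded that such distances and a decently exothermic reaction would place the transition state in the middle of the path.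

Now to the calculation. For every energy from here on, unless the sentence names something else, read every energy as enthalpy at ωB97M-V/def2-TZVP on geometries from B3LYP-D3(BJ)/def2-SVP in the gas phase and every barrier as measured from the reactant at its lowest located minimum. The path runs in one stage, through a saddle point with a single imaginary frequency of 444i cm-1.

How high is that saddle point? The calculation gives a 21.0 kcal/mol barrier at ωB97M-V/def2-TZVP//B3LYP-D3(BJ)/def2-SVP in the gas phase, in enthalpy, above the reactant at its lowest located minimum. The blind forecast of 24.0 kcal/mol for the barrier in enthalpy above the reactant at its lowest located minimum at ωB97M-V/def2-TZVP//B3LYP-D3(BJ)/def2-SVP in the gas phase came out 3.0 kcal/mol too high. The far end of the step lies at a reaction energy of -44.4 kcal/mol at ωB97M-V/def2-TZVP//B3LYP-D3(BJ)/def2-SVP in the gas phase, in enthalpy, between the reactant and the product, each at its lowest located minimum.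

Next, the geometry of the saddle point. The optimised structure has a C8-C5 distance of 2.40 Å at the transition state. The forecast of 2.15 Å for C8-C5 came out 0.25 Å too short. Its partner comes with a C4-C3 distance of 2.20 Å. The forecast of 2.35 Å for C4-C3 came out 0.15 Å too long, which counts as a hit. But the forecast that C8-C5 would be the shorter bond and C4-C3 the longer does not hold: the two distances come in the opposite order. For scale, you can set beside these a C8-C5 distance of 1.56 Å at the product end of the path and a C4-C3 distance of 1.54 Å.

How far have the bonds come? A word on terms: by bond order is meant the Wiberg bond order in the IAO basis, by charge the IAO charge, at B3LYP-D3(BJ)/def2-SVP. For the new bonds you find C8-C5 with a bond order of 0.26 at the transition state and C4-C3 with a bond order of 0.38. The old skeleton shows C1-C6 with a bond order of 1.27 and C8-C1 with a bond order of 1.58, along with C6-C4 with a bond order of 1.44 and C5-C3 with a bond order of 1.56. C8-C5 has covered 27% of the way to its product bond order, and C4-C3 has covered 38% of the way to its product bond order. The two forming bonds have made 32% of their change in bond order on average, and the computed path has a synchronicity of 0.82 at the transition state. The blind forecast that the transition state would be central does not hold: the saddle point is early.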